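A: Begin with the drawn structures: `C(C)(=O)O[C@@H]1[C@H]([C@H:5](OC(C)=O)C(=O)[C@]2(O[C@H]21)C)C([C@@H](CC=C(C)C)OC(/C(=C\C)C)=O)=C.C1([N:6]([O:8])C(=O)c2c1cccc2)=O>>C(=C/C)(/C(=O)O[C@@H](C([C@@H]1[C@H]([C@@H]2O[C@]2(C)C(=O)[C:5]1OC(C)=O)OC(C)=O)=C)CC=C(C)C)C.O=C1[N:6](C(=O)c2ccccc21)[OH:8]`. On the left, C5 is bonded to H5, to an acetate oxygen and to the ketone carbon, and O8 is bonded to N6 of the phthalimide oxyl. On the right, the former H5 is bonded to O8.

B: What is the step, then?

A: The drawing shows a hydrogen atom transfer to the phthalimide N-oxyl radical.

B: What would someone reason from the structures alone?

A: The forecaster was shown the drawings, the changing bonds, the method and what was asked, and no number. It reasoned that the ketone and the acetoxy oxygen would help the radical left at C5. The forecaster thought the carbon-hydrogen bond should be fairly weak for a tertiary position.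

B: What would push the barrier up?

A: The forecaster judged that a strongly electrophilic oxyl radical and an electron-poor C5 would be a poor polar match, and that this should raise the barrier. It expected the ring and the fused epoxide to restrain flattening at C5, so that the stabilisation should develop only partly at the saddle point. The forecaster reasoned that the weak contacts binding the two molecules would add to the climb.

B: And the geometry of the transfer?

A: The forecaster pictured a roughly central transfer. It expected a stretched C5-H5 and a forming H5-O8, and it reasoned that oxygen-hydrogen bonds would be intrinsically shorter.

B: What is the setting of the calculation?

A: The setting is this: barriers count from the partners' complex, as gas-phase electronic energy. The source of energies and structures is OrbMol v2 (a neural network potential). The potential stands in for ωB97M-V/def2-TZVPD. Electronic energies were corrected by a small network trained on related steps at the potential's target DFT level.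

B: How high is the climb?

A: The computation gives a 27.5 kcal/mol barrier. The blind forecast of 18.0 kcal/mol for the barrier proved 9.5 kcal/mol too low. The barrier starts from one conformer and arrangement of the partners, and a lower one is not ruled out.

B: And the energy of the step as drawn?

A: This step has a reaction energy of 9.4 kcal/mol from start to end of the path, where the products lie together as one complex.

B: What does the bond between the oxyl oxygen and nitrogen show?

A: The optimised structures have N6-O8 at 1.25 Å at the path's reactant end, N6-O8 measuring 1.32 Å at the saddle point and N6-O8 measuring 1.37 Å at the product end.

B: Now the carbon side: what about C5-H5?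

A: The computed structures give C5-H5 measuring 1.09 Å at the reactant end of the path and C5-H5 measuring 1.39 Å in the transition state. The forecast of 1.32 Å for C5-H5 turned out 0.07 Å too short.

B: And H5-O8?

A: Here the computed values are H5-O8 measuring 0.98 Å at the end of the path and H5-O8 measuring 1.17 Å in the transition structure. The forecast of 1.20 Å for H5-O8 was 0.03 Å too long. Zero-point energy is missing from the electronic energies, and a hydrogen moves in this step. A hydrogen bond that is not drawn joins the former H5 to a bridging oxygen at the end.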